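`C/[N:4]=[N+:8](\C)[N-:5]c1ccc(Br)cc1.Br[C:2]#[CH:7]>>C[N:4]1[N:8](C)[N:5](c2ccc(Br)cc2)[C:2](Br)=[CH:7]1`

`C/[N:4]=[N+:8](\C)[N-:5]C(=O)C(F)(F)F.Br[C:2]#[CH:7]>>C[N:4]1[N:8](C)[N:5](C(=O)C(F)(F)F)[C:2](Br)=[CH:7]1`

As drawn, from left to right, either reaction is a 1,3-dipolar cycloaddition of an azimine to an alkyne.

Same in the 4-bromophenyl member and the trifluoroacetyl member: the alkyne, with bromine on C2 and hydrogen on C7, and the azimine's chain of three nitrogens, N4, N8 and N5. N4 carries a methyl group and is drawn double-bonded to N8. N8 carries the other methyl group and the formal plus charge. N5 is the chain end with the formal minus charge, singly bonded to N8. Two bonds form, the same two in both reactions: N4-C7 joins one chain end to the hydrogen-bearing alkyne carbon, and N5-C2 joins the other chain end to the bromine-bearing carbon. Nothing breaks outright in the drawing. N4-N8 drops to a single bond, and the C2-C7 triple bond ends up as a double bond.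

The one change between the members is the group on N5. N5 gains a bond in the reaction, so the group sits directly on a reacting atom. In the 4-bromophenyl member, N5 is bonded to a carbon of a benzene ring that has bromine opposite the attachment point. In the trifluoroacetyl member, N5 is bonded to the carbonyl carbon of the trifluoroacetyl group. Each product is a neutral five-membered ring, with the varied group still on N5.

For either member a barrier is the height above the separated molecules; electronic energy and the level B3LYP-D3(BJ)/def2-SVP apply to every barrier here; one set of geometries, from the gas phase, serves both media; two barriers that lie 1.0 kcal/mol or less apart count as too close to call. The 4-bromophenyl member's barrier stands at 11.1 kcal/mol and the trifluoroacetyl member's at 7.8 kcal/mol in the gas phase, a gap of 3.3 kcal/mol with the trifluoroacetyl member as the lower. For the 4-bromophenyl member the barrier in a conductor-like polarizable continuum model of toluene is 12.1 kcal/mol, for the trifluoroacetyl member it is 10.1 kcal/mol; between the two lies a gap of 2.0 kcal/mol, the trifluoroacetyl member being the lower. Going from the gas phase to the conductor-like model of toluene, the barrier of the 4-bromophenyl member moves by +1.0 kcal/mol, that of the trifluoroacetyl member by +2.3 kcal/mol; taken as the trifluoroacetyl member's barrier less the 4-bromophenyl member's, the gap is -3.3 kcal/mol in the gas phase and -2.0 kcal/mol in the conductor-like model of toluene, a move of 1.3 kcal/mol. Over 532 counted pairs, made of 359 reactions of this class, 2.0 kcal/mol is the median size of a barrier's move and 0.6 kcal/mol that of a gap's; eight of ten gaps move by 1.2 kcal/mol or less; of the 355 pairs whose gap is called in the gas phase, the order in the conductor-like model of toluene is the same in 325, the reverse in 2 and too close to call in 28; this pair is among those counted. Should a further pair of this class come up, take the gap in the gas phase as the estimate of the gap in the conductor-like model of toluene, usually to within 1.2 kcal/mol; a barrier by itself moves by 2.0 kcal/mol in the median, at least twice as far as a gap (0.6 kcal/mol); how true the continuum model is lies outside these numbers. This pair's gap moves by 1.3 kcal/mol, beyond the allowance of 1.2 kcal/mol; and the order stands: the lower barrier is the trifluoroacetyl member's in the gas phase and in the conductor-like model of toluene.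

How often such an estimate holds was counted on some computed cases of the class; for further cases it may hold less often.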